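`Clc1cccc([N:1]=[N+:8]=[N-:7])c1.C[C:2]#[C:9]c1ccoc1`

Look first at what sits on the reacting atoms. In the azide, N1 carries an aryl ring with a chlorine in the meta position, N8 stands in the middle, and N7 is the bare end of the chain. In the alkyne, C2 carries a methyl group and C9 carries a furan ring, so each alkyne carbon has a substituent. You can follow the whole step as drawn: `Clc1cccc([N:1]=[N+:8]=[N-:7])c1.C[C:2]#[C:9]c1ccoc1>>C[c:2]1[n:7][n:8][n:1](-c2cccc(Cl)c2)[c:9]1-c1ccoc1`. The step drawn here, read from left to right, is a 1,3-dipolar cycloaddition of an azide to an alkyne. N1-C9 and N7-C2 are the two new bonds, and the product holds a five-membered ring.

What should you make of the barrier from these structures alone? The forecaster reasoned that each nitrogen end meets a carbon that already carries a group. It expected a cost from bending the methyl group and the furan ring out of the alkyne axis. The forecaster thought the meta chlorine should help only a bit. It reasoned that setting N1 beside C9 would bring little electronic relief. The forecaster expected the new ring to make the step strongly downhill.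

So how high is the barrier? Energies are given in electronic energy at ωB97M-V/def2-TZVP//B3LYP-D3(BJ)/def2-SVP in the gas phase and a barrier is counted from the separated molecules, unless something else is named. The calculation gives a 19.5 kcal/mol barrier in electronic energy above the separated molecules at ωB97M-V/def2-TZVP//B3LYP-D3(BJ)/def2-SVP in the gas phase. The blind forecast of 25.5 kcal/mol for the barrier in electronic energy above the separated molecules at ωB97M-V/def2-TZVP//B3LYP-D3(BJ)/def2-SVP in the gas phase turned out 6.0 kcal/mol too high.

That is one number for the saddle point, and you can quote others. What is zero-point energy? It is the vibrational energy that a molecule keeps even at absolute zero. With that term included you have a 20.2 kcal/mol barrier in electronic energy with zero-point energy above the separated molecules at ωB97M-V/def2-TZVP//B3LYP-D3(BJ)/def2-SVP in the gas phase. Next comes a 19.8 kcal/mol barrier in enthalpy above the separated molecules at ωB97M-V/def2-TZVP//B3LYP-D3(BJ)/def2-SVP in the gas phase. Free energy brings a 34.2 kcal/mol barrier in free energy (harmonic, 1 atm) above the separated molecules at ωB97M-V/def2-TZVP//B3LYP-D3(BJ)/def2-SVP in the gas phase. A different handling of the low modes gives a 34.9 kcal/mol barrier in free energy (low modes after Grimme, 1 atm) above the separated molecules at ωB97M-V/def2-TZVP//B3LYP-D3(BJ)/def2-SVP in the gas phase. Now change the standard state. The first treatment then stands at a 32.3 kcal/mol barrier in free energy (harmonic, 1 M) above the separated molecules at ωB97M-V/def2-TZVP//B3LYP-D3(BJ)/def2-SVP in the gas phase. The second stands at a 33.0 kcal/mol barrier in free energy (low modes after Grimme, 1 M) above the separated molecules at ωB97M-V/def2-TZVP//B3LYP-D3(BJ)/def2-SVP in the gas phase.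

Where does the count start? So far every barrier has started from the separated molecules. The partners also form a complex at the reactant end of the path, and from there you find a 27.3 kcal/mol barrier in electronic energy above the complex of the two partners at ωB97M-V/def2-TZVP//B3LYP-D3(BJ)/def2-SVP in the gas phase. In free energy that zero gives a 28.6 kcal/mol barrier in free energy (low modes after Grimme, 1 atm) above the complex of the two partners at ωB97M-V/def2-TZVP//B3LYP-D3(BJ)/def2-SVP in the gas phase. Counted from the complex of the two partners the barrier in electronic energy at B3LYP-D3(BJ)/def2-SVP in the gas phase is 10.0 kcal/mol higher than counted from the separated molecules. Keep basis-set superposition in mind: with a double-zeta basis, partners that sit close use each other's basis functions, so the complex and the saddle point both come out a few kcal/mol too low relative to the separated molecules.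

Where does the step lead? The step has a reaction energy that comes to -57.6 kcal/mol in electronic energy between the minima at the two ends of the path at B3LYP-D3(BJ)/def2-SVP in the gas phase. The path also has a reaction energy that comes to -61.5 kcal/mol in electronic energy between the minima at the two ends of the path at ωB97M-V/def2-TZVP//B3LYP-D3(BJ)/def2-SVP in the gas phase. The separate molecules give a reaction energy that comes to -70.0 kcal/mol in electronic energy between the separate, relaxed molecules of the two sides at ωB97M-V/def2-TZVP//B3LYP-D3(BJ)/def2-SVP in the gas phase. The blind forecast of -57.0 kcal/mol for the reaction energy in electronic energy between the separate, relaxed molecules of the two sides at ωB97M-V/def2-TZVP//B3LYP-D3(BJ)/def2-SVP in the gas phase turned out 13.0 kcal/mol too high.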